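Let us start with what is drawn, and here is the acetyl member: `CC(=O)[C:3](/[CH:5]=[N:2]/C)=[CH:8]/[O:7][C:9](C)=O>>CC(=O)/[C:3](=[CH:5]/[N:2](C)[C:9](C)=O)[CH:8]=[O:7]`. On the left, an acetyl group sits on O7 through C9, and O7 sits on C8. C8 is double-bonded to C3. C3 carries a second acetyl group and also C5, and C5 is double-bonded to N2, which bears a methyl group. In the drawing, N2-C9 forms and O7-C9 breaks, so the acetyl group on O7 moves over to N2. Along the chain, C5-C3 rises to a double bond, C8-O7 rises to a double bond, N2-C5 drops to a single bond and C3-C8 drops to a single bond.

Our one change sits on C3. The other member is `C/[N:2]=[CH:5]/[C:3](=[CH:8]\[O:7][C:9](C)=O)[N+](=O)[O-]`, with a nitro group in the place of the acetyl group on C3. C3 forms no bond and breaks none in the drawing. It stands next to C5 and C8, two bonds from N2 and two bonds from O7.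

The forecaster reasoned that an acceptor on C3 would drain some density from N2 through C5. It thought this effect would be mild, since the lone pair on N2 would feel it only inductively. The forecaster expected charge building on O7 to be relayed through C8 into C3 and onto the group there. It judged the nitro group a much stronger pi acceptor than the acetyl group. It concluded that this help for the leaving oxygen would outweigh the mild effect at N2 and give the nitro member the lower barrier. The forecaster also guessed the size of the gap between the two barriers.

Unless something else is named, an energy here is an electronic energy at ωB97M-V/def2-TZVP on geometries from B3LYP-D3(BJ)/def2-SVP in the gas phase, and a barrier is counted from the reactant at its lowest located minimum. Now the two barriers. The blind forecast that the nitro member would have the lower barrier holds: the barrier in electronic energy above the reactant at its lowest located minimum at ωB97M-V/def2-TZVP//B3LYP-D3(BJ)/def2-SVP in the gas phase for the nitro member, 7.9 kcal/mol, is lower than that for the acetyl member, 9.5 kcal/mol. In the calculation, the barrier in electronic energy above the reactant at its lowest located minimum at ωB97M-V/def2-TZVP//B3LYP-D3(BJ)/def2-SVP in the gas phase of the acetyl member lies 1.6 kcal/mol above that of the nitro member. On the size of that gap, the blind forecast of 3.0 kcal/mol for the gap by which the nitro member would lie below the other, both barriers taken in electronic energy above the reactant at its lowest located minimum at ωB97M-V/def2-TZVP//B3LYP-D3(BJ)/def2-SVP in the gas phase, came out 1.4 kcal/mol too large, which counts as a hit.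

Next we look at each member's transition state. The bond orders are of Wiberg's kind, in the IAO basis and the charges are IAO charges, at B3LYP-D3(BJ)/def2-SVP. From C3 we can walk through C8 to O7. We begin there, with the breaking bond O7-C9. O7-C9 at the transition state of the nitro member, 1.63 Å, is longer than that bond at the transition state of the acetyl member, 1.58 Å. From C3 the other walk goes through C5 to N2, where N2-C9 forms. The saddle point of the nitro member shows lengths of 1.92 Å for N2-C9 and 1.63 Å for O7-C9 at the transition state of the nitro member, and that of the acetyl member shows lengths of 1.90 Å for N2-C9 and 1.58 Å for O7-C9 at the transition state of the acetyl member. The two members are about the same in the N2-C9 distance, the charge on N2, the charge on O7 and the charge on C9, all at the transition state. The transition state is early in both members.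

Where does the step end? The reaction energy in electronic energy between the separate, relaxed molecules of the two sides at ωB97M-V/def2-TZVP//B3LYP-D3(BJ)/def2-SVP in the gas phase for the nitro member, -11.0 kcal/mol, is lower than that for the acetyl member, -8.0 kcal/mol. One further pair of barriers closes the board. The barrier in electronic energy above the reactant at its lowest located minimum at B3LYP-D3(BJ)/def2-SVP in the gas phase for the nitro member, 5.0 kcal/mol, is lower than that for the acetyl member, 7.6 kcal/mol.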